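Two bonds have to break in `CC(=O)[C:9]1=[CH:2][C@@H:3](C)[O:7][C:5](=O)[CH2:4]1>>CC(=O)[C:9](/[CH:2]=[CH:3]\C)=[CH2:4].O=[C:5]=[O:7]`: C4-C5 and C3-O7. Let us stay with that drawing for a while and walk round it slowly.

The reactant on the left is a six-membered ring with one oxygen atom in it. Going round, we meet C9, C2, C3, O7, C5 and C4, and then we are back at C9. C9 and C2 share the double bond of the ring. C9 also carries the acetyl group, and C3 carries a methyl group. C5 carries a doubly bonded oxygen outside the ring, and C4 is the methylene carbon between C5 and C9.

On the right we have two molecules. One is carbon dioxide, built from C5, O7 and the oxygen that C5 already carries. The other is an open chain running C4, C9, C2, C3, with the acetyl group on C9 and the methyl group on C3.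

Now the rest of the bookkeeping. C4-C9 rises to a double bond. C2-C3 rises to a double bond. C9-C2 drops to a single bond. O7-C5 rises to a double bond. That makes six bonds to keep an eye on.

As drawn, from left to right, this step is a retro-hetero-Diels-Alder loss of carbon dioxide from a 3,6-dihydro-2-pyranone to a diene.

What do we want to know from here? How high is the top of the path, and where does it lie? Which of the two breaking bonds has come further at that top? Do they change together, or one after the other?

Two conventions go on the board. Energies are given in electronic energy at B3LYP-D3(BJ)/def2-SVP in the gas phase, unless something else is named, and a barrier is counted from the minimum at the reactant end of the path. Also, by bond order is meant the Wiberg bond order in the IAO basis, by charge the IAO charge.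

Now we put a finger on the path and look at the lengths and bond orders of the two breaking bonds. In the calculation, at 4% of the stretch of the path in which the bonds change the electronic energy at B3LYP-D3(BJ)/def2-SVP in the gas phase is 15.4 kcal/mol above the minimum at the reactant end of the path, with C4-C5 at 1.52 Å (bond order 0.94), C3-O7 at 1.64 Å (0.81).

Next we look for the top of the path. The saddle point carries a 43.0 kcal/mol barrier in electronic energy above the minimum at the reactant end of the path at B3LYP-D3(BJ)/def2-SVP in the gas phase, and beside it we write a 49.7 kcal/mol barrier in electronic energy above the minimum at the reactant end of the path at ωB97M-V/def2-TZVP//B3LYP-D3(BJ)/def2-SVP in the gas phase.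

Where does it lie? The transition state lies at 55% of the stretch of the path in which the bonds change, and judged by how far the bond changes have come, the transition state is central.

Which of the two breaking bonds has come further at that saddle point? C3-O7 is further along than C4-C5 at the transition state.

And over the whole path, do the two go together or one after the other? Along the path C3-O7 changes before C4-C5. We can mark each of them on the board. C3-O7 is half changed at 41% of the stretch of the path in which the bonds change, and C4-C5 is half changed at 63% of that stretch.

How many stages do we draw for this profile? The path has a single stage.

Now we move past the saddle point and look at the same two bonds again. On the computed path, at 74% of the stretch of the path in which the bonds change the electronic energy at B3LYP-D3(BJ)/def2-SVP in the gas phase is 37.1 kcal/mol above the minimum at the reactant end of the path, with C4-C5 at 1.99 Å (bond order 0.32), C3-O7 at 2.40 Å (0.07). At 74% of that stretch the path is not yet at its end: the energy there lies 36.7 kcal/mol above the minimum at the product end of the path. The step has a 0.4 kcal/mol reaction energy in electronic energy between the minima at the two ends of the path at B3LYP-D3(BJ)/def2-SVP in the gas phase.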